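In `C[c:3]1[n:2][n:1](-c2cc(F)cc(F)c2)[c:7](=O)[o:4]1>>C[C:3]#[N+:2][N-:1]c1cc(F)cc(F)c1.O=[C:7]=[O:4]`, the bonds to be broken are C3-O4 and N1-C7, and no new bond joins atoms that are apart on the left.

The step drawn here, read from left to right, is a loss of carbon dioxide from a 1,3,4-oxadiazol-2(3H)-one to a nitrile imine.

The left side is a single neutral molecule built on a five-membered ring. Within that ring, C3 is bonded to N2 and O4 and carries a methyl group. N1 is bonded to N2 and C7 and carries a phenyl ring with fluorine at both meta positions. C7 is bonded to N1 and O4 and also bears a carbonyl oxygen outside the ring. The right side consists of two separate molecules. One is carbon dioxide, in which C7 holds O4 and the former carbonyl oxygen. C7-O4 rises to a double bond there, so the two oxygens of this molecule are drawn alike. The other is the nitrile imine, an open chain running from C3 through N2 to N1, with the methyl group at the C3 end and the difluorophenyl group at the N1 end. C3-N2, drawn as a double bond in the ring on the left, is drawn as a triple bond on the right. The nitrile imine carries formal charges, positive on N2 and negative on N1, and these cancel to leave the molecule neutral overall. Carbon dioxide carries none.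

Electronic energies in the gas phase are used throughout; by reaction energy is meant the difference between the separate, relaxed molecules of the two sides; both levels are run on one set of geometries, from B3LYP-D3(BJ)/def2-SVP. This step's reaction energy reads 38.8 kcal/mol at B3LYP/def2-SVP and 43.6 kcal/mol at B3LYP-D3(BJ)/def2-SVP; the shift is +4.8 kcal/mol. Over 111 counted steps of this class, the median shift is +4.6 kcal/mol, with eight of ten between +3.9 kcal/mol and +5.1 kcal/mol; among those counted, this step lies inside that span. On a further step of the class, add 4.6 kcal/mol to its reaction energy at B3LYP/def2-SVP to estimate the one at B3LYP-D3(BJ)/def2-SVP, with a margin of 0.7 kcal/mol, as far as that span reaches from the median; such a margin covers the move from one level to the other and says nothing of the error left at the second. Worked on this step, 38.8 kcal/mol plus 4.6 kcal/mol makes 43.4 kcal/mol, against 43.6 kcal/mol at B3LYP-D3(BJ)/def2-SVP; 0.2 kcal/mol apart, inside the margin.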